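The reaction as drawn is `O(C(=O)c1ccccc1)[C@@H]1C[C@H](c2ccccc21)N(CC#C)C[C:1]#[CH:8].[N:7](=[N+:3]=[N-:2])c1ccc(OC)cc1>>O([C@@H]1C[C@@H](N(C[c:1]2[cH:8][n:2][n:3][n:7]2-c2ccc(cc2)OC)CC#C)c2ccccc21)C(=O)c1ccccc1`. On the left, the amine nitrogen of the substrate bears two arms, each a methylene group capped by a terminal alkyne, and a ring carbon of a bicyclic unit that also carries a benzoate ester. Beside it stands the anisyl azide, a chain of three nitrogens on a methoxy-bearing benzene ring.

What changes in the drawing? In the labelled arm, C1 carries the methylene group and C8 is the terminal carbon. In the azide, N7 carries the benzene ring, N3 is the central nitrogen and N2 is the terminal one. C8-N2 and C1-N7 form. The product carries a five-membered ring on one arm, and its second alkyne arm is unchanged. The reaction is a cycloaddition of an azide to a terminal alkyne that gives the 1,5-triazole.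

How high should the barrier be? The forecaster saw the drawings, the changing bonds, the method and what was asked, and no number. It reasoned that neither partner was specially activated. The forecaster judged that the alkyne had no strong withdrawing group and that the methoxy group made the azide only slightly richer in electrons. It expected the main cost to be the bending of both linear partners while partial bonds developed. It expected some contact between the partners to be lost at the saddle point, and that loss should add to the barrier. The aryl group beside the substituted alkyne carbon should add a small penalty as well.

How should the new bonds compare at the saddle point? The forecaster reasoned that C1-N7 joined the substituted carbon to the aryl-bearing nitrogen and should stay longer. It expected C8-N2, between the two terminal atoms, to be more advanced.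

What height does the calculation give? Both geometries and energies were obtained with OrbMol v2, which is a neural network potential. The potential imitates ωB97M-V with def2-TZVPD. Geometries and energies both carry a correction from a small network trained on like steps at the potential's target DFT level. Gas-phase electronic energy is meant, counted from the complex of the two partners. The step comes out with a barrier of 23.5 kcal/mol. The blind guess of 24.0 kcal/mol for the barrier proved 0.5 kcal/mol too high. A single arrangement and conformer of the partners was followed, and a lower one may exist.

How do the two sides of the step compare in energy? The reactants and the product are separated by an energy of reaction of -64.4 kcal/mol from start to end of the path.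

What do the new bonds look like in the product? Both belong to the new ring, with a C8-N2 separation of 1.36 Å at the product end of the path and C1-N7 at 1.36 Å at the product end of the path.

What is the bonding at the transition state? GFN2-xTB supplied charges and Wiberg bond orders. The new bonds appear as C8-N2 with a bond order of 0.32 at the transition state and C1-N7 with a bond order of 0.22. The alkyne unit has C8-C1 with a bond order of 2.55. The azide chain has N7-N3 with a bond order of 1.43 and N3-N2 with a bond order of 2.06.

And the distances at that saddle point? The computed structure has C8-N2 of length 2.05 Å at the transition state. The guess of 2.03 Å for C8-N2 turned out 0.02 Å too short. Across the substituted side, it has C1-N7 at 2.21 Å at the saddle. The guess of 2.24 Å for C1-N7 was 0.03 Å too long.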